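`Br[C:8]#[N+:6][O-:1].O=C[C:4](Cl)=[CH2:2]>>O=C[C@@:4]1(Cl)[O:1][N:6]=[C:8](Br)[CH2:2]1`
`Br[C:8]#[N+:6][O-:1].O=C[C:4](Br)=[CH2:2]>>O=C[C@@:4]1(Br)[O:1][N:6]=[C:8](Br)[CH2:2]1`

As drawn, from left to right, either reaction is a 1,3-dipolar cycloaddition of a nitrile oxide to an alkene.

One atom separates the two structures: the chloro member carries a chlorine atom on C4 of the alkene, and the bromo member carries a bromine atom there. C4 is itself a reacting atom, one that receives a new bond, so the changed group stands directly on the reacting centre. The nitrile oxide is the same in both members: O1 bears the formal negative charge, N6 the formal positive charge, and C8, triple-bonded to N6, carries a bromine atom. In each alkene, a methylene end, C2, is double-bonded to C4, which also carries an aldehyde group. Two bonds form in both reactions, C8-C2 and O1-C4. No bond breaks as drawn: C2-C4 drops to a single bond and C8-N6 drops to a double bond. Each product is a five-membered ring of O1, N6, C8, C2 and C4, with bromine on C8 and with the aldehyde group and the halogen atom on C4.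

The numbers compared are electronic energies at B3LYP-D3(BJ)/def2-SVP; a barrier means, for both members, the height above the separated molecules; at 1.0 kcal/mol or less a gap counts as too close to call; the geometries come from the gas phase for both media. The chloro member's barrier stands at 2.3 kcal/mol and the bromo member's at 2.3 kcal/mol in the gas phase, alike to the tenth and so too close to call. In a conductor-like polarizable continuum model of acetonitrile the barrier is 3.3 kcal/mol for the chloro member and 5.1 kcal/mol for the bromo member: the chloro member has the lower one, by 1.8 kcal/mol. With the change of medium the chloro member's barrier moves by +1.0 kcal/mol and the bromo member's by +2.8 kcal/mol; the gap, the bromo member's barrier less the chloro member's, goes from 0.0 kcal/mol to +1.8 kcal/mol: a move of 1.8 kcal/mol. Across 781 counted pairs of 884 reactions in this class, a gap moves by 0.3 kcal/mol in the median where a barrier moves by 1.6 kcal/mol (sizes alone), and by 0.7 kcal/mol or less in eight pairs of ten; where the gap is called in the gas phase, in 445 pairs, the order holds in the conductor-like model of acetonitrile in 388, turns in 1 and is too close to call in 56; this pair is one of those counted. Where a further pair of the class comes in, carry the gap over from the gas phase to the conductor-like model of acetonitrile unchanged and allow 0.7 kcal/mol, which covers eight cases of ten; the barriers themselves move at least twice as far: 1.6 kcal/mol in the median against 0.3 kcal/mol; what is counted is how the change of medium carries through a pair, not the error of the continuum model. Here the gap moves by 1.8 kcal/mol and so lies beyond the 0.7 kcal/mol that eight of ten keep; in the gas phase the two are too close to call; in the conductor-like model of acetonitrile the chloro member has the lower barrier.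

How often such an estimate holds was counted on some computed cases of the class; for further cases it may hold less often.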